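`Cl/[CH:7]=[CH:1]/[CH:2]=[CH2:6].O=C/[CH:8]=[CH:5]/C(F)(F)F`

Let us start with what we can read off the board. Both reactions use the same diene, `[CH2:6]=[CH:2]/[CH:1]=[CH:7]/Cl`, a four-carbon chain with chlorine on C7 and a methylene end at C6. Its partner has a double bond between C8 and C5, with a formyl group on C8. What we vary is the group on C5: trifluoromethyl in `O=C/[CH:8]=[CH:5]/C(F)(F)F`, chlorine in `O=C/[CH:8]=[CH:5]/Cl`. Two bonds form, C6-C5 and C7-C8, and C2-C1 rises to a double bond, while C6-C2, C1-C7 and C5-C8 drop to single bonds. The varied group sits directly on an atom that gains a bond. How high is the barrier with each group in place? Which new bond has come further at each transition state, and is it the one at the varied carbon? What charge sits on C5? Where does each reaction end?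

What follows is electronic energy at ωB97M-V/def2-TZVP on geometries from B3LYP-D3(BJ)/def2-SVP in the gas phase wherever nothing else is named, with each barrier counted from the separated molecules. Now the barrier itself: from the trifluoromethyl member to the chloro member the barrier in electronic energy above the separated molecules at ωB97M-V/def2-TZVP//B3LYP-D3(BJ)/def2-SVP in the gas phase goes up by 3.9 kcal/mol, from 13.3 kcal/mol to 17.2 kcal/mol.

We go to the transition states and take the bonds one at a time. Bond orders are Wiberg bond orders in the IAO basis and charges are IAO charges, at B3LYP-D3(BJ)/def2-SVP. We ask about C6-C5, the new bond at the carbon we changed, and then about C7-C8, the new bond at the carbon bearing the formyl group. In the calculation, C6-C5 is further along than C7-C8 at the transition state of the trifluoromethyl member. Turning to the other group, C6-C5 is further along than C7-C8 at the transition state of the chloro member. Along the path, the transition state is early in both members.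

The carbon that bears the varied group deserves a look of its own. For that atom, the charge on C5 at the transition state of the chloro member, -0.10 e, is more positive than that at the transition state of the trifluoromethyl member, -0.16 e. What of the forming bonds as a pair, and the other three carbons that react? Here the two members are about the same in the mean share of their change in bond order that the two forming bonds have made, the charge on C6, the charge on C7, the charge on C8 and the synchronicity, all at the transition state.

Where does each step end? Both products hold a new six-membered ring, and the two differ only in the group on C5. Comparing the end points, the reaction energy in electronic energy between the separate, relaxed molecules of the two sides at ωB97M-V/def2-TZVP//B3LYP-D3(BJ)/def2-SVP in the gas phase for the chloro member, -46.4 kcal/mol, is higher than that for the trifluoromethyl member, -48.2 kcal/mol.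

Now we return to the two barriers once again, with the functional that built the geometries. There, the barrier in electronic energy above the separated molecules at B3LYP-D3(BJ)/def2-SVP in the gas phase for the trifluoromethyl member, 5.2 kcal/mol, is lower than that for the chloro member, 9.8 kcal/mol.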